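`[H]/N=[C:12]1\[C:10](=C)[C:11](=O)[CH2:9]1>>N=[C:12]=[CH2:9].C=[C:10]=[C:11]=O` is the first reaction, and `O=[CH:6]C[CH2:3][CH:1]=[O:14]>>[H][H].O=[C:6]1C[CH:3]=[CH:1][O:14]1` is the second reaction. Which has the higher barrier, the cleavage of a small carbon ring into a pair of cumulenes or the loss of a hydrogen molecule from an open-chain dialdehyde that closes to a lactone, and is the answer the same in electronic energy and in free energy?

The first reaction starts from one molecule, `[H]/N=[C:12]1\[C:10](=C)[C:11](=O)[CH2:9]1`. It is a ring of four carbon atoms, each with its own group. C12 carries an imine nitrogen by a double bond, and the nitrogen holds one hydrogen. C10 carries a methylene group outside the ring, again by a double bond. C11 is a ketone carbon with its oxygen. C9 is the saturated ring member, a methylene group with two hydrogens. Going round, C12 is joined to C10, C10 to C11, C11 to C9, and C9 to C12 again.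

Two ring bonds that lie opposite each other are given up. C9-C11 breaks, and C12-C10 breaks. The other two ring bonds stay. C9-C12 rises to a double bond, and C11-C10 rises to a double bond. Nothing is joined that was apart at the start. The reacting atoms are the ring carbons themselves, and at the saddle point they make a ring of four atoms.

The ring is gone at the end, and two chains of cumulated double bonds stand in its place. `N=[C:12]=[CH2:9]` holds C9 and C12: a methylene end, a central carbon with a double bond on either side, and the nitrogen with its hydrogen. `C=[C:10]=[C:11]=O` holds C10 and C11: the former exocyclic methylene group, C10, C11 and the oxygen in a row, linked by three double bonds. Every hydrogen stays on the atom that held it at the start.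

The second reaction also starts from one molecule, `O=[CH:6]C[CH2:3][CH:1]=[O:14]`. It is an open chain of four carbon atoms with an aldehyde group at each end. C6 is one aldehyde carbon; it bears H6 and an oxygen of its own. An unlabelled methylene group comes next, then C3, a methylene carbon that holds H3. C1 is the other aldehyde carbon, with a double bond to O14.

Here two bonds form and two break. O14-C6 forms, which joins the oxygen of one end to the carbon of the other end. C6-H6 breaks, and C3-H3 breaks. H3-H6 forms, and the two hydrogens leave in one molecule. Along the chain, O14-C1 drops to a single bond, and C1-C3 rises to a double bond. The reacting atoms H6, H3, C3, C1, O14 and C6 make a ring of six atoms at the saddle point.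

The products are `[H][H]` and `O=[C:6]1C[CH:3]=[CH:1][O:14]1`. The lactone is a ring of five atoms, four carbons and one oxygen. C6 keeps its carbonyl oxygen and now has O14 where H6 was, so an ester group has replaced an aldehyde group. A carbon-carbon double bond next to the ring oxygen is new too.

Read off the drawings, the two reactions are alike in some points. Each starts from a single molecule with a carbonyl group, and each ends in two molecules. They part in much else. One opens a ring and the other closes one. One only gives up bonds and strengthens those that remain, while the other also makes new ones. One keeps all its hydrogens in place, and the other sends two of them away. On the count of molecules and the part of hydrogen, one or more of the bonds that form or break in the second reaction end at a hydrogen atom, in the first reaction none does; both start from one molecule and end as more than one.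

The level is ωB97M-V/def2-TZVP on geometries from B3LYP-D3(BJ)/def2-SVP in the gas phase throughout; each barrier is counted from the minimum at the reactant end of the path.

A frequency calculation at B3LYP-D3(BJ)/def2-SVP gives the zero-point and thermal terms; the temperature is 298.15 K.

The barrier of the first reaction, kind by kind, in kcal/mol: 65.6 (electronic energy), 61.8 (with zero-point energy), 62.5 (enthalpy), 60.8 (free energy, harmonic, 1 atm), 61.0 (free energy, low modes after Grimme, 1 M).

The barrier of the second reaction, kind by kind, in kcal/mol: 65.6 (electronic energy), 62.0 (with zero-point energy), 61.1 (enthalpy), 63.6 (free energy, harmonic, 1 atm), 63.3 (free energy, low modes after Grimme, 1 M).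

A move of the standard state from 1 atm to 1 M changes neither free-energy barrier: one species goes in and one saddle point comes out in each reaction.

Apart from the standard state, the last step moves the first reaction's barrier by about +0.2 and the second's by about -0.2 kcal/mol: the low modes' treatment after Grimme.

For the ring that splits and the dialdehyde that gives off hydrogen, in electronic energy the two barriers lie within 1.0 kcal/mol of each other; in free energy (low modes after Grimme, 1 M) the second reaction's is the higher by 2.3 kcal/mol.

Set beside other cleavages through a ring of four reacting atoms, the first reaction's zero-point step, -3.8 kcal/mol, lies below the first tenth of the 2,894 reactions from one molecule with no hydrogen among the atoms whose bonds form or break, whose changing bonds close a ring of four: median -1.9, first and last tenth -3.3 and -0.8 kcal/mol. Next to other losses of a hydrogen molecule from carbon, the second reaction's zero-point step, -3.6 kcal/mol, lies above the last tenth of the 184 reactions from one molecule, where two hydrogens leave carbon as a hydrogen molecule: median -6.3, first and last tenth -7.2 and -5.0 kcal/mol.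

In the pair itself, zero-point energy shifts the first reaction's barrier by -3.8 and the second's by -3.6 kcal/mol: the two steps are about the same. With the bonds to hydrogen counted off the drawings, above 2,500 cm-1 the first reaction has five modes in the reactant and five at the saddle point, the second six and four; in both the first count equals the number of bonds to hydrogen atoms. C6-H6 and C3-H3 are the bonds to hydrogen that break in the second reaction: of the two zero-point steps the modes above 2,500 cm-1 give +0.2 in the first reaction and -7.8 kcal/mol in the second, 8.0 kcal/mol apart, the lower in the second reaction; all other modes together give -4.0 in the first and +4.2 kcal/mol in the second. Held against other pairs, this pair's two zero-point steps are about the same; in 78 of 100 pairs of this kind the zero-point step is the lower where a hydrogen is among the atoms whose bonds form or break.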